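The forecaster's first look at the board lands on a five-membered ring that loses its sulfur: `C[C@H:2]1[CH:7]=[C:6](c2ccco2)[CH2:4][S:3]1(=O)=O>>C/[CH:2]=[CH:7]/[C:6](c1ccco1)=[CH2:4].O=[S:3]=O`. The step drawn here, read from left to right, is a cheletropic loss of sulfur dioxide from a 3-sulfolene to a diene. Let us read the drawing slowly. The ring runs through C2, C7, C6, C4 and S3, with a methyl group on C2, a furyl group on C6 and a bare methylene at C4. C2-S3 breaks and C4-S3 breaks, and S3 leaves with its two oxygens. C2-C7 rises to a double bond, C6-C4 rises to a double bond, and C7-C6 drops to a single bond.

From these structures the forecaster reasoned that the release of sulfur dioxide and the new conjugated diene would carry the reaction. It reasoned that the methyl group on C2 should stabilise developing allylic character at that carbon. The forecaster expected the furyl group on C6 to delocalise electron density across the emerging diene. Both effects should lower the barrier a bit. The forecaster concluded with a single figure for the free-energy barrier.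

The forecaster expected C2-S3 and C4-S3 to lengthen unequally. It reasoned that C2-S3 should stretch further than C4-S3 because the methyl group offers more stabilisation at C2. The forecaster guessed a length for each of the two bonds. The forecaster pictured a ring with partly broken bonds and a sulfur still pyramidal. It concluded that the transition state would be central.

Now we turn to the calculation, and we begin with the two bonds to sulfur. In the ring the optimised structure has C2-S3 measuring 1.86 Å at the reactant end of the path and C4-S3 measuring 1.83 Å. Let us follow both up to the saddle point. On the methyl side the computed geometry has C2-S3 measuring 2.48 Å at the transition state, and the forecast of 2.45 Å for C2-S3 was 0.03 Å too short, which counts as a hit. On the methylene side we find C4-S3 measuring 2.07 Å; the forecast of 2.25 Å for C4-S3 was 0.18 Å too long.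

We need a yardstick next: charges are IAO charges and bond orders are Wiberg bond orders in the IAO basis, at B3LYP-D3(BJ)/def2-SVP. How far has each bond come? The two bonds to sulfur stand at a C2-S3 bond order of 0.26 at the transition state and a C4-S3 bond order of 0.51. C2-S3 has covered 64% of the way to its product bond order, and C4-S3 has covered 35% of the way to its product bond order. On average the two breaking bonds stand at 50% of their change in bond order, with a synchronicity of 0.70 at the transition state. The blind forecast that the transition state would be central holds: the transition state is central.

What about the sequence of events? Along the path C4-S3 lags behind C2-S3. The path runs in two stages through a single transition state, with no minimum between them. Around the carbon frame we read a C2-C7 bond order of 1.42 at the transition state, a C6-C4 bond order of 1.22 and a C7-C6 bond order of 1.41.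

Let us look at the charges on the two atoms of the bond that goes furthest. The sulfur carries a charge of 1.90 e on S3 at the reactant end of the path and then a charge of 1.52 e on S3 at the transition state. Its carbon partner C2 has a charge of -0.27 e on C2 at the reactant end of the path and then a charge of -0.12 e on C2 at the transition state.

That leaves the energy, and we write the convention on the board. Unless something else is named, an energy here is a free energy (harmonic, 1 atm) at ωB97M-V/def2-TZVP on geometries from B3LYP-D3(BJ)/def2-SVP in the gas phase, and a barrier is counted from the minimum at the reactant end of the path. Between the two ends of the path the calculation has a 7.5 kcal/mol reaction energy in free energy (harmonic, 1 atm) between the minima at the two ends of the path at ωB97M-V/def2-TZVP//B3LYP-D3(BJ)/def2-SVP in the gas phase. And how high is the climb? On the geometries optimised at B3LYP-D3(BJ)/def2-SVP, the saddle point's and those of the minima on both sides, the barrier in free energy (harmonic, 1 atm) above the minimum at the reactant end of the path in the gas phase comes to 16.0 kcal/mol at B3LYP-D3(BJ)/def2-SVP, 24.3 kcal/mol at M06-2X/6-311+G(d,p), 22.7 kcal/mol at PBE0-D3(BJ)/def2-SVP, 25.0 kcal/mol at ωB97X-D/def2-SVP and 29.6 kcal/mol at ωB97M-V/def2-TZVP. The blind forecast of 32.0 kcal/mol for the barrier in free energy (harmonic, 1 atm) above the minimum at the reactant end of the path at ωB97M-V/def2-TZVP//B3LYP-D3(BJ)/def2-SVP in the gas phase was 2.4 kcal/mol too high.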